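Start with the ring of four atoms in which the bonds change, the ring of the reacting atoms at the saddle point, and take its members from the reaction as drawn: `CC(N)(C[CH:9](C)C)[C:8](=O)[OH:6]>>CC1(N)C[C:9](C)(C)[C:8]1=O.[OH2:6]`. This step is classed by the bonds that change in it: a carbon-carbon bond forms, a hydrogen-oxygen bond forms, a carbon-hydrogen bond breaks and a carbon-oxygen bond breaks; the other members are steps that start from one molecule, taken from two public data sets and computed anew, that share this pattern. The sorting looks at the changing bonds and at which of them share an atom, at nothing beyond in the molecule; the members hold up to 10 non-hydrogen atoms.

What do you have on the left? The reactant `C[CH:9](C)CC(C)(N)[C:8](=O)[OH:6]` is an amino acid, one molecule, and the right side holds two. Its carboxyl carbon is C8, and the hydroxyl oxygen on that carbon is O6. The carbon next to C8 bears a methyl group and an amino group, and from there one methylene group leads on to C9. Which atoms make up the ring, then? C8, O6, H9 and C9, in that sequence.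

What sits at each of them? C8 carries O6, a doubly bonded oxygen and the carbon with the amino group. O6 carries its own hydrogen as well as C8. C9 is a tertiary carbon with H9, two methyl groups and the methylene group.

Now the changes. C8-O6 breaks and C9-H9 breaks. O6-H9 forms, and O6 with its two hydrogens is the water molecule `O`. C9-C8 forms as well. What is new in the other product, `C[C:9]1(C)CC(C)(N)[C:8]1=O`? It has a ring of four carbons, closed by that new bond, which makes it a cyclobutanone. C8 is the ketone carbon of that ring, and C9 is a quaternary carbon bearing two methyl groups.

B3LYP-D3(BJ)/def2-SVP for energies, geometries and harmonic frequencies alike, an ideal gas at 298.15 K and 1 atm; in this class one molecule passes through the saddle point, and barriers count from the minimum at the reactant end of the path. Zero-point energy, thermal enthalpy and entropy all change on the way up; the first two changes, and minus the temperature times the third, make the electronic barrier a free energy of activation. This step has an electronic barrier of 84.7 kcal/mol; in free energy it stands at 80.5 kcal/mol: a correction of -4.2 kcal/mol. In the 34 steps counted for this class the median correction is -4.8 kcal/mol, four in five from -6.7 kcal/mol to -3.3 kcal/mol; this step's correction lies inside that range. Taking 4.8 kcal/mol off the electronic barrier of each of these steps gave the one in free energy to within 1.9 kcal/mol in at least four cases in five: the margin to keep. For this step the median correction gives 79.9 kcal/mol, the computed barrier 80.5 kcal/mol: a gap of 0.6 kcal/mol, inside the margin.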